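Student: How high is the barrier for opening `Oc1c[nH]cn1` to `N=CN=C=CO`, and what does the transition state look like?

Tutor: Let us begin as a forecaster did who saw only the two structures. The forecaster thought at once of a five-membered ring that would be taken apart in a single motion. Here is the labelled reaction, so that we speak of the same atoms: `[n:9]1[c:1]([OH:5])[cH:6][nH:4][cH:3]1>>[N:9](=[C:1]=[CH:6][OH:5])[CH:3]=[NH:4]`. In the reactant the hydroxyl oxygen O5 sits on C1, and C1 is joined to C6, which is joined to the ring nitrogen N4. In the product the ring is open and O5 sits on C6. Reading the drawings, C6-N4 breaks, O5-C1 breaks and O5-C6 forms. C1 ends between N9 and C6 with a double bond to each, and C3 and N4 end as a terminal imine.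

The forecaster reasoned that two costly things would happen at once. It expected the delocalisation of the ring to be given up, and it expected the hydroxyl group to have to migrate from one carbon to its neighbour through a bridged arrangement. The forecaster argued that oxygen would sustain such a bridge only reluctantly. It also thought that nothing in the molecule would help, since no acidic or basic partner could relay the shift. From this the forecaster concluded that the barrier should be very high for a unimolecular step. The forecaster judged that the product should lie much above the reactant, so the transition state should look like the product. It therefore expected the oxygen to have travelled a good way toward C6, and it expected the departing carbon-oxygen bond to be the longer of the two.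

Now to the calculation, beginning with geometry. At the saddle point the calculation gives O5-C6 at 1.71 Å and O5-C1 at 1.54 Å and C6-N4 at 3.30 Å at the transition state. For reference, the ring bond starts as C6-N4 measuring 1.39 Å at the reactant end of the path, and the old carbon-oxygen bond as O5-C1 measuring 1.35 Å. The new carbon-oxygen bond ends as O5-C6 measuring 1.38 Å at the product end of the path. On the two bonds to oxygen, O5-C6 at the transition state, 1.71 Å, is longer than O5-C1, 1.54 Å.

Lengths tell only part of it, and bond orders tell how far each bond has changed. A word on definitions: charges are IAO charges and bond orders are Wiberg bond orders in the IAO basis, at B3LYP-D3(BJ)/def2-SVP. For the ring bond, C6-N4 has made 97% of its change in bond order at the transition state. For the migrating oxygen, O5-C6 has made 60% of its change in bond order, and O5-C1 has made 38% of its change in bond order. As for sequence, along the path C6-N4 changes before O5-C6, and along the path C6-N4 changes before O5-C1. The calculation also finds that the path runs in one stage, and that on average the three forming and breaking bonds stand at 65% of their change in bond order at the transition state. The nitrogen released from the ring appears as N4 with a charge of -0.22 e at the reactant end of the path and then as N4 with a charge of -0.47 e at the transition state.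

Then the energies, and their convention comes with them: unless something else is named, an energy here is an electronic energy at ωB97M-V/def2-TZVP on geometries from B3LYP-D3(BJ)/def2-SVP in the gas phase, and a barrier is counted from the minimum at the reactant end of the path. The calculation gives a 107.5 kcal/mol barrier in electronic energy above the minimum at the reactant end of the path at ωB97M-V/def2-TZVP//B3LYP-D3(BJ)/def2-SVP in the gas phase. For the whole step it gives a reaction energy of 57.3 kcal/mol in electronic energy between the minima at the two ends of the path at ωB97M-V/def2-TZVP//B3LYP-D3(BJ)/def2-SVP in the gas phase.

That leaves the comparison, item by item. On the height of the climb: the blind forecast of 82.0 kcal/mol for the barrier in electronic energy above the minimum at the reactant end of the path at ωB97M-V/def2-TZVP//B3LYP-D3(BJ)/def2-SVP in the gas phase came out 25.5 kcal/mol too low. On the position of the saddle point: the blind forecast that the transition state would be late holds: the transition state is late. On the new bond to oxygen: the blind forecast of 1.72 Å for O5-C6 at the transition state came out 0.01 Å too long, which counts as a hit. On the old bond to oxygen: the forecast of 1.90 Å for O5-C1 came out 0.36 Å too long.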